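`CO[C:8](C)=[C:3]=O.FC[CH:1]=[O:9]`

C8-C1 forms and C3-O9 forms, while C8-C3 drops to a single bond and C1-O9 drops to a single bond. These four bonds are the whole of the change in `CO[C:8](C)=[C:3]=O.FC[CH:1]=[O:9]>>CO[C@:8]1(C)[C:3](=O)[O:9][C@@H:1]1CF`. The ketene `CO[C:8](C)=[C:3]=O` brings C8, with its methoxy and methyl groups, and C3, which keeps its own oxygen. The aldehyde `FC[CH:1]=[O:9]` brings C1, with its fluoromethyl group, and O9. The product `CO[C@]1(C)C(=O)O[C@@H]1CF` is drawn with a four-membered ring.

How high is the barrier to this step, and what exactly does the phrase "the barrier" name? One saddle point stands between these molecules, yet its height can be quoted in several ways. Which number belongs to which choice?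

A convention is needed to begin with: the level is ωB97M-V/def2-TZVP//B3LYP-D3(BJ)/def2-SVP in the gas phase and the energies are given in electronic energy, unless something else is named; a barrier is counted from the separated molecules. The calculation gives the saddle point a 20.0 kcal/mol barrier in electronic energy above the separated molecules at ωB97M-V/def2-TZVP//B3LYP-D3(BJ)/def2-SVP in the gas phase.

What becomes of that figure once the vibrations enter? With zero-point energy included, the saddle point carries a 21.2 kcal/mol barrier in electronic energy with zero-point energy above the separated molecules at ωB97M-V/def2-TZVP//B3LYP-D3(BJ)/def2-SVP in the gas phase. The enthalpy comes next, with a 20.4 kcal/mol barrier in enthalpy above the separated molecules at ωB97M-V/def2-TZVP//B3LYP-D3(BJ)/def2-SVP in the gas phase.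

And the free energy? The harmonic treatment, referred to a fixed pressure, yields a 34.2 kcal/mol barrier in free energy (harmonic, 1 atm) above the separated molecules at ωB97M-V/def2-TZVP//B3LYP-D3(BJ)/def2-SVP in the gas phase.

How much hangs on the treatment of the low modes? Handled after Grimme, those modes yield a 34.5 kcal/mol barrier in free energy (low modes after Grimme, 1 atm) above the separated molecules at ωB97M-V/def2-TZVP//B3LYP-D3(BJ)/def2-SVP in the gas phase.

One choice remains among the kinds of energy. The standard state of a free energy for a dissolved species is the fixed concentration to which each molecule is referred. Referred to that concentration, the harmonic treatment yields a 32.3 kcal/mol barrier in free energy (harmonic, 1 M) above the separated molecules at ωB97M-V/def2-TZVP//B3LYP-D3(BJ)/def2-SVP in the gas phase. The Grimme treatment of the low modes, on the same standard state, yields a 32.6 kcal/mol barrier in free energy (low modes after Grimme, 1 M) above the separated molecules at ωB97M-V/def2-TZVP//B3LYP-D3(BJ)/def2-SVP in the gas phase.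

From where is all of this counted? So far the zero has been the separated molecules. The two partners can also meet in a complex, and that complex offers a second zero. Counted from it, the saddle point has a 24.4 kcal/mol barrier in electronic energy above the complex of the two partners at ωB97M-V/def2-TZVP//B3LYP-D3(BJ)/def2-SVP in the gas phase. In harmonic free energy, the same saddle point has a 28.8 kcal/mol barrier in free energy (harmonic, 1 M) above the complex of the two partners at ωB97M-V/def2-TZVP//B3LYP-D3(BJ)/def2-SVP in the gas phase.

How far apart do the two zeros lie? Counted from the complex of the two partners the barrier in electronic energy at B3LYP-D3(BJ)/def2-SVP in the gas phase is 7.4 kcal/mol higher than counted from the separated molecules. Keep basis-set superposition in mind: with a double-zeta basis, partners that sit close use each other's basis functions, so the complex and the saddle point both come out a few kcal/mol too low relative to the separated molecules.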